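Two amino groups and a hydroxyl group sit on or next to the reacting atoms of this step: `CC(C)=[C:1](O)/[C:2](=[CH:8]\N)[NH2:9]>>CC(C)=[C:1](O)[CH:8](N)[C-:2]=[NH2+:9]`. What changes in this step is this: a carbon-carbon bond forms, a carbon-carbon bond breaks, a carbon-nitrogen single bond becomes a double bond and a carbon-carbon double bond becomes a single bond; the class of this step holds steps that start from one molecule, taken from a public data set and computed anew, that share one pattern of such changes with it. For the class it counts which bonds change and which of them share an atom, nothing else in the molecule; no member has more than 10 non-hydrogen atoms. The reactant is an open chain of four carbons, with a double bond at each end and a single bond between C1 and C2 in the middle. One end of the chain is a carbon bearing two methyl groups, double-bonded to C1, and C1 carries the hydroxyl group. C2 carries the amino group of N9 and is double-bonded to C8. C8, the other end of the chain, carries one hydrogen and the second amino group. Three carbons take part in the change of skeleton: C1, C2 and C8. C1 is joined to C2 in the reactant and to C8 in the product: C1-C8 forms and C1-C2 breaks in the same step. C2-C8 drops to a single bond, and C2-N9 rises to a double bond. At the saddle point C1, C2 and C8 form a three-membered ring, and N9 lies outside it. In the product C8 stands between C1 and C2 in the chain. C2 has two neighbours, C8 and N9, and bears a formal negative charge, while N9 bears a formal positive charge. In this class one molecule passes through the saddle point; level, geometries and harmonic frequencies: B3LYP-D3(BJ)/def2-SVP, gas phase; both barriers count from the minimum at the reactant end of the path. To the electronic barrier is added the change in zero-point energy, the energy that a molecule's vibrations keep even at absolute zero. This step's barrier is 56.7 kcal/mol in electronic energy and 54.6 kcal/mol with zero-point energy: a correction of -2.1 kcal/mol. The class is counted over 110 steps: their median correction is -2.0 kcal/mol, and four in five of them fall between -2.6 kcal/mol and -1.6 kcal/mol; the step told here lies inside that range. For a further step of the class: its electronic barrier less 2.0 kcal/mol, margin 0.6 kcal/mol: enough in at least four of five counted steps. Applied here the rule yields 54.7 kcal/mol, the calculation 54.6 kcal/mol; that leaves 0.1 kcal/mol, which is inside the margin.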